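B: How high is the barrier in this step?

A: The step as drawn: `c1c(ccc2c1[nH]c1c3c4c([nH]c3ccc21)[c:2]c(c(c4)O)OC[CH:1]=[CH2:9])Br>>C1[C@H:1]([CH2:9])[c:2]2c3c(c4c([nH]3)ccc3c5c([nH]c43)cc(cc5)Br)cc(O)c2O1`

B: What kind of step is it?

A: What happens here is a closure of a five-membered ring by an aryl radical on an allyl group.

B: Which bonds change?

A: C1-C2 forms, between the radical ring carbon C2 and the inner alkene carbon C1. C9-C1 drops to a single bond. In the product the radical site sits on C9, a methylene end.

B: So C2 bonds to C1, and C9 stays outside the new ring?

A: Yes. As drawn, that ring holds C2, its neighbouring ring carbon, the ether oxygen, the methylene and C1.

B: What sits around the reacting atoms?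

A: C2 has two ring neighbours: one carries the ether oxygen, and the other is bonded to a ring nitrogen. The hydroxyl group stands on the next ring carbon beyond the ether oxygen's carbon. C1 carries the methylene that links it to the oxygen, and C9 is the terminal carbon of the double bond.

B: Two questions, then. How close are C1 and C2 in the transition state, and what has become of the double bond there?

A: The transition state has C1-C2 measuring 2.30 Å at the saddle and a C9-C1 distance of 1.35 Å in the transition structure.

B: And on the two sides of it?

A: The two sides show a C9-C1 distance of 1.32 Å at the path's reactant end and a C9-C1 distance of 1.48 Å at the path's end, beside C1-C2 measuring 1.52 Å at the product end.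

B: Now the energy. How high is it?

A: Behind the coordinates and energies stands a neural network potential named OrbMol v2. From now on, gas-phase free energy (low modes treated after Grimme, at 298 K and 1 atm) is meant, measured from the minimum at the start of the path. For this step the computation yields a barrier of 3.0 kcal/mol. A single starting conformer underlies the barrier.

B: And the balance between the two sides?

A: The computed balance is a -32.8 kcal/mol reaction energy, from one end of the path to the other. The potential aims to copy ωB97M-V in def2-TZVPD.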